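On seeing `C/N=C(/N)OCO` next to `CN(CO)C(N)=O`, the forecaster thought of a hydroxymethyl group that would shift from oxygen to nitrogen within one molecule. The forecaster pictured the migrating carbon sitting roughly between the two heteroatoms, and it reasoned that this carbon would be bonded partially to both. The forecaster argued that the hydroxyl oxygen next to the migrating carbon should help that carbon tolerate positive charge, and it thought that the rest of the skeleton would carry the matching negative charge. To the forecaster the shift would therefore have a dissociative flavour, which should bring the barrier down compared with the shift of a plain alkyl group. The forecaster judged that a small ring forced on three atoms that would rather stand in a line should keep the cost high all the same. The forecaster reasoned that the product would be the more stable side, and it thought that this would pull the transition state somewhat toward the reactant. It reasoned that in so constrained a ring the two partial bonds should be alike in length, with the breaking one expected to be the shorter. The forecaster concluded that the transition state would be central.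

Now the structures themselves, as `C/[N:5]=[C:6](/N)[O:8][CH2:1]O>>C[N:5]([C:6](N)=[O:8])[CH2:1]O`. In the reactant C1 is a methylene carbon that bears a hydroxyl group and is bonded to O8. O8 is bonded to C6, and C6 is drawn with a double bond to N5, which bears a methyl group. In the product C1 is bonded to N5. C1-O8 breaks and C1-N5 forms. N5-C6 drops to a single bond, and C6-O8 rises to a double bond. The reacting atoms C1, O8, C6 and N5 make up a ring of four atoms at the saddle point.

The first question is how long the two partial bonds to C1 are. The calculation gives C1-O8 at 2.13 Å and C1-N5 at 2.38 Å at the transition state. To ask what remains of each bond a convention is needed: by bond order is meant the Wiberg bond order in the IAO basis, by charge the IAO charge, at B3LYP-D3(BJ)/def2-SVP on the data set's geometries. The saddle point shows a C1-O8 bond order of 0.32 at the transition state and a C1-N5 bond order of 0.25. On how much each has changed: C1-O8 has made 67% of its change in bond order, and C1-N5 has made 25% of its change in bond order. At the transition state, C1-N5 is less advanced than C1-O8. For the pair as a whole, on average the two forming and breaking bonds stand at 46% of their change in bond order at the transition state. The two bonds of the backbone come out with an N5-C6 bond order of 1.48 and a C6-O8 bond order of 1.29. As for where the charge sits, the calculation finds C1 with a charge of 0.13 e, N5 with a charge of -0.45 e and O8 with a charge of -0.57 e.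

What does this geometry cost? A word on the energies: the level is B3LYP-D3/TZVP in the gas phase and the energies are given in electronic energy, unless something else is named; a barrier is counted from the reactant as the data set optimised it on its own. The energies are the RGD1 data set's own, at B3LYP-D3/TZVP; the set assigned the saddle point to this reaction with a trained classifier and reports no path followed from it at a DFT level; bond orders and charges are ours, at B3LYP-D3(BJ)/def2-SVP on the data set's geometries. The data set lists this step in the opposite direction: the side told here as the reactant is the one that it lists as the product, and the barrier told here is counted from the data set's own energies of the saddle point and of that side. The calculation gives a 46.5 kcal/mol barrier in electronic energy at B3LYP-D3/TZVP in the gas phase (above the reactant as the data set optimised it on its own). Between the two sides it gives a -17.1 kcal/mol reaction energy in electronic energy at B3LYP-D3/TZVP in the gas phase (between the molecules of the two sides, each as the data set optimised it on its own). The way back has a reverse barrier of 63.6 kcal/mol in electronic energy at B3LYP-D3/TZVP in the gas phase (above the product as the data set optimised it on its own).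

That leaves the verdicts, item by item. On the barrier: the blind forecast of 42.0 kcal/mol for the barrier in electronic energy at B3LYP-D3/TZVP in the gas phase (above the reactant as the data set optimised it on its own) lies 4.5 kcal/mol under the calculated value. On the breaking bond: the blind forecast of 1.95 Å for C1-O8 at the transition state is 0.18 Å shorter than the calculated value. On the forming bond: the forecast of 2.05 Å for C1-N5 is 0.33 Å shorter than the calculated value. On the look of the saddle point: the blind forecast that the transition state would be central holds: this is a central transition state.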